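The methylseleno member is drawn as `[cH:9]1[cH:10][cH:7][n:3][n:8][cH:2]1.C[Se][CH:6]=[CH2:1]>>C[Se][C@H:6]1[C@H:2]2[CH:9]=[CH:10][C@H:7]([N:3]=[N:8]2)[CH2:1]1` and the dimethylcarbamoyl member as `[cH:9]1[cH:10][cH:7][n:3][n:8][cH:2]1.CN(C)C(=O)[CH:6]=[CH2:1]>>CN(C)C(=O)[C@@H:6]1[C@@H:2]2[CH:9]=[CH:10][C@@H:7]([N:3]=[N:8]2)[CH2:1]1`.

The pair shown is made of two reactions of a single class: each time, from left to right as drawn, a Diels-Alder reaction of an azine with an alkene or allene.

Both members start from the same six-membered ring with two adjacent nitrogens, running C2, N8, N3, C7, C10, C9, and each brings an alkene, C1-C6, whose C1 end is a plain methylene. On the right-hand side of each reaction stands a single bicyclic product. Two bonds are new there: C7-C1 and C2-C6. They tie the alkene across the ring, so C2 and C7 become bridgeheads. No connection between two atoms is gone. C1-C6 drops to a single bond. In the old ring, N3-N8 and C9-C10 each rise to a double bond, and C7-N3, N8-C2, C10-C7 and C9-C2 drop to single bonds. The one group changed is the one on C6. In the methylseleno member, selenium is bound to C6 and carries a methyl. In the dimethylcarbamoyl member, a carbonyl carbon is bound to C6 and carries a dimethylamino group. On the left-hand side the group sits on an alkene carbon whose bonds change. On the right-hand side it sits on that same atom, C6, which is now a ring carbon and one end of the new bond C2-C6.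

At neither level is a structure relaxed again: reactants and products stand as optimised at B3LYP-D3(BJ)/def2-SVP; either member's reaction energy is a difference between the separate, relaxed molecules of the two sides: right-hand side less left-hand side; which member has the lower, that is the more negative, reaction energy is said only for differences above 1.0 kcal/mol; what is compared throughout is the electronic reaction energy in the gas phase.

For the reaction energy at M06-2X/def2-TZVP the calculation returns -8.9 kcal/mol for the methylseleno member and -10.9 kcal/mol for the dimethylcarbamoyl member; the difference comes to 2.0 kcal/mol, and the lower value belongs to the dimethylcarbamoyl member.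

At ωB97M-V/def2-TZVP, -12.2 kcal/mol is computed as the reaction energy of the methylseleno member, -13.8 kcal/mol as that of the dimethylcarbamoyl member: a difference of 1.6 kcal/mol, and the dimethylcarbamoyl member lies lower.

Run the dimethylcarbamoyl member's reaction forwards and the methylseleno member's backwards, on paper: the energy of that exchange is the dimethylcarbamoyl member's reaction energy less the methylseleno member's.

The step from M06-2X/def2-TZVP to ωB97M-V/def2-TZVP changes the reaction energy of the methylseleno member by -3.3 kcal/mol and that of the dimethylcarbamoyl member by -2.9 kcal/mol: the difference goes from -2.0 kcal/mol to -1.6 kcal/mol, a change of 0.4 kcal/mol.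

Within the class (319 counted pairs from 277 reactions), a reaction energy shifts by 2.9 kcal/mol in the median, a difference by 0.3 kcal/mol (sizes only); eight in ten differences change by 0.7 kcal/mol at most; for the 234 pairs that can be ranked at M06-2X/def2-TZVP, the ranking at ωB97M-V/def2-TZVP is the same in 206, reversed in none and too close to call in 28; this pair was itself counted for the class.

For one more pair from the class, no correction is applied: the difference at M06-2X/def2-TZVP is taken over at ωB97M-V/def2-TZVP, and eight times out of ten that misses by 0.7 kcal/mol or less; the ranking is kept in 206 of 234 ranked pairs; a difference changes by 0.3 kcal/mol in the median, a reaction energy on its own shifts by 2.9 kcal/mol: at least twice as much; the 0.7 kcal/mol reflects how the differences scatter, not how accurate either level is.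

Held against that rule, this pair's difference changes by 0.4 kcal/mol, within the rule's 0.7 kcal/mol; at M06-2X/def2-TZVP as at ωB97M-V/def2-TZVP, the lower reaction energy belongs to the dimethylcarbamoyl member.

How often such an estimate holds was counted on some computed cases of the class; for further cases it may hold less often.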